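`C[C:1]1(C)[CH:6]=[CH:2][CH:3]=[C:4](c2ccc(F)cc2)[S:7]1`

A: One bond has to break, S7-C1, and none has to form, in `C[C:1]1(C)[CH:6]=[CH:2][CH:3]=[C:4](c2ccc(F)cc2)[S:7]1>>C[C:1](C)=[CH:6]/[CH:2]=[CH:3]\[C:4](c1ccc(F)cc1)=[S:7]`.

B: Then read me the left structure atom by atom.

A: The left structure holds a ring of six atoms. Going round it from sulfur, the atoms are S7, C1, C6, C2, C3 and C4. C1 is the saturated ring carbon and carries two methyl groups. C4 carries the fluorophenyl group, and that aromatic ring is drawn alike on both sides.

B: And the right structure?

A: The right structure is an open chain running C1, C6, C2, C3, C4, S7. Sulfur stands at the end of it, bonded to C4 alone, and the two methyl groups are still on C1.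

B: Now go through the double bonds in the drawing.

A: C1-C6 rises to a double bond. C2-C3 rises to a double bond. S7-C4 rises to a double bond. C6-C2 drops to a single bond. C3-C4 drops to a single bond.

B: What class of step is that?

A: The step drawn here, read from left to right, is a six-electron ring opening of a 2H-thiopyran, in which the bond from sulfur to the saturated ring carbon breaks, to an open-chain thiocarbonyl compound with a cis middle double bond.

B: Then S7-C1 is the bond to watch along the path.

A: Unless something else is named, an energy here is an electronic energy at B3LYP-D3(BJ)/def2-SVP in the gas phase, and a barrier is counted from the minimum at the reactant end of the path. By bond order is meant the Wiberg bond order in the IAO basis, by charge the IAO charge. Take the S7-C1 distance: at 4% of the stretch of the path in which the bonds change the electronic energy at B3LYP-D3(BJ)/def2-SVP in the gas phase is 8.0 kcal/mol above the minimum at the reactant end of the path, with S7-C1 at 2.00 Å (bond order 0.88).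

B: Where does the transition state lie?

A: The transition state lies at 73% of the stretch of the path in which the bonds change.

B: Which length and bond order does S7-C1 show next to that point?

A: At 74% of the stretch of the path in which the bonds change the electronic energy at B3LYP-D3(BJ)/def2-SVP in the gas phase is 24.5 kcal/mol above the minimum at the reactant end of the path, with S7-C1 at 2.66 Å (bond order 0.25).

B: How far has the bond change come at the transition state?

A: Judged by how far the bond change has come at the transition state, 75% (under 40% early, over 60% late), the transition state is late; the per cent of the stretch says where it lies on the way, which is another measure.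

B: How high is the barrier?

A: The calculation finds a barrier in electronic energy above the minimum at the reactant end of the path at B3LYP-D3(BJ)/def2-SVP in the gas phase that comes to 24.5 kcal/mol. Beside it stands a barrier in electronic energy above the minimum at the reactant end of the path at ωB97M-V/def2-TZVP//B3LYP-D3(BJ)/def2-SVP in the gas phase that comes to 32.3 kcal/mol.

B: And the shape of the path?

A: The path runs in one stage.

B: Now look once more at S7-C1, on the far side of the transition state.

A: For S7-C1, at 99% of the stretch of the path in which the bonds change the electronic energy at B3LYP-D3(BJ)/def2-SVP in the gas phase is 23.1 kcal/mol above the minimum at the reactant end of the path, with S7-C1 at 2.88 Å (bond order 0.08). At 99% of that stretch the path is not yet at its end: the energy there lies 4.0 kcal/mol above the minimum at the product end of the path. The calculation puts the step at a reaction energy of 19.1 kcal/mol in electronic energy between the minima at the two ends of the path at B3LYP-D3(BJ)/def2-SVP in the gas phase.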